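How high is the barrier of the step `COC(=O)O[C:4]1=[C:9](Cl)[C@@H:7]2CC[C@H:5]1[C:8]2=[O:3]>>COC(=O)O[C:4]1=[CH:5]CC[CH:7]=[C:9]1Cl.[C-:8]#[O+:3]`, and what does that number become in each kind of energy?

A carbonate ester group sits on C4 and a chlorine on C9, and these two carbons share the double bond of the reactant. Next to them stand the bridgeheads C5 and C7, each carrying one hydrogen, and the carbonyl carbon C8 bridges those two. C7-C8 and C5-C8 break, and C8 leaves with O3 as carbon monoxide. In the ring that remains, C4-C5 rises to a double bond, C7-C9 rises to a double bond, and C9-C4 drops to a single bond. The step drawn here, read from left to right, is a cheletropic loss of carbon monoxide from a cyclic ketone to a diene.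

The forecaster judged the barrier from the bridged ketone skeleton. It reasoned that both groups would conjugate with the new diene and should lower the barrier slightly. The forecaster argued that release of the bicyclic cage, the triple bond of carbon monoxide and the conjugated diene would outweigh the two broken carbon-carbon bonds. It expected the reaction to be clearly downhill in electronic energy.

Now the numbers. Unless something else is named, an energy here is an electronic energy at ωB97M-V/def2-TZVP on geometries from B3LYP-D3(BJ)/def2-SVP in the gas phase, and a barrier is counted from the reactant at its lowest located minimum. The climb to the saddle point is a barrier in electronic energy above the reactant at its lowest located minimum at ωB97M-V/def2-TZVP//B3LYP-D3(BJ)/def2-SVP in the gas phase that comes to 37.7 kcal/mol. The blind forecast of 28.0 kcal/mol for the barrier in electronic energy above the reactant at its lowest located minimum at ωB97M-V/def2-TZVP//B3LYP-D3(BJ)/def2-SVP in the gas phase was 9.7 kcal/mol too low.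

The zero-point correction comes first and leaves a barrier in electronic energy with zero-point energy above the reactant at its lowest located minimum at ωB97M-V/def2-TZVP//B3LYP-D3(BJ)/def2-SVP in the gas phase that comes to 35.0 kcal/mol. Enthalpy is the next kind, with a barrier in enthalpy above the reactant at its lowest located minimum at ωB97M-V/def2-TZVP//B3LYP-D3(BJ)/def2-SVP in the gas phase that comes to 35.5 kcal/mol. Free energy then brings a barrier in free energy (harmonic, 1 atm) above the reactant at its lowest located minimum at ωB97M-V/def2-TZVP//B3LYP-D3(BJ)/def2-SVP in the gas phase that comes to 34.2 kcal/mol. Counted as a shift at the geometry level, going from electronic energy to free energy (harmonic, 1 atm) at B3LYP-D3(BJ)/def2-SVP in the gas phase lowers the barrier, counted from the reactant at its lowest located minimum, by 3.5 kcal/mol. The treatment of the low modes comes next and yields a barrier in free energy (low modes after Grimme, 1 atm) above the reactant at its lowest located minimum at ωB97M-V/def2-TZVP//B3LYP-D3(BJ)/def2-SVP in the gas phase that comes to 34.5 kcal/mol.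

A standard state names the pressure or concentration at which each species of a free energy is taken to stand. At the other standard state, the two treatments show a barrier in free energy (harmonic, 1 M) above the reactant at its lowest located minimum at ωB97M-V/def2-TZVP//B3LYP-D3(BJ)/def2-SVP in the gas phase that comes to 34.2 kcal/mol and a barrier in free energy (low modes after Grimme, 1 M) above the reactant at its lowest located minimum at ωB97M-V/def2-TZVP//B3LYP-D3(BJ)/def2-SVP in the gas phase that comes to 34.5 kcal/mol.

That leaves where the step leads. The step has a reaction energy of 5.9 kcal/mol in electronic energy between the minima at the two ends of the path at B3LYP-D3(BJ)/def2-SVP in the gas phase. It also has a reaction energy of 4.1 kcal/mol in electronic energy between the minima at the two ends of the path at ωB97M-V/def2-TZVP//B3LYP-D3(BJ)/def2-SVP in the gas phase. The calculation adds a reaction energy of 6.3 kcal/mol in electronic energy between the separate, relaxed molecules of the two sides at ωB97M-V/def2-TZVP//B3LYP-D3(BJ)/def2-SVP in the gas phase. The blind forecast of -17.0 kcal/mol for the reaction energy in electronic energy between the separate, relaxed molecules of the two sides at ωB97M-V/def2-TZVP//B3LYP-D3(BJ)/def2-SVP in the gas phase was 23.3 kcal/mol too low.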